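`[OH:4][CH2:3][NH2:10].N[N:2]=[CH2:1]`

A hydroxyl group and an amino group sit on one carbon, C3, and an amino group sits on N2 beside the methylene end C1, in the step `[OH:4][CH2:3][NH2:10].N[N:2]=[CH2:1]>>[O:4]=[CH:3][NH2:10].N[NH:2][CH3:1]`. Sorted by what happens to the bonds, this step stands with steps that start from two molecules, from a public data set, recomputed alike, in which likewise a carbon-hydrogen bond forms, a hydrogen-nitrogen bond forms, a carbon-hydrogen bond breaks, a hydrogen-oxygen bond breaks, a carbon-oxygen single bond becomes a double bond and a carbon-nitrogen double bond becomes a single bond. Membership goes by the changing bonds and by which of them share an atom, not by what else the molecules bear; the largest member has 8 non-hydrogen atoms. One reactant, `[NH2:10][CH2:3][OH:4]`, is aminomethanol: C3 bears O4, N10 and two hydrogens, one of them H3, and O4 bears H4. The other, `[CH2:1]=[N:2]N`, is the hydrazone of formaldehyde: C1 carries two hydrogens and a double bond to N2, and the amino group is the one substituent on N2. Two hydrogens pass between the molecules. H3 goes from C3 to C1: C3-H3 breaks and H3-C1 forms. H4 goes from O4 to N2: O4-H4 breaks and H4-N2 forms. C3-O4 rises to a double bond, and C1-N2 drops to a single bond. At the saddle point, C1, N2, H4, O4, C3 and H3 form a six-membered ring, and N10 lies outside it. The products are formamide, `[NH2:10][CH:3]=[O:4]`, in which C3 bears a carbonyl oxygen, and methylhydrazine, `[CH3:1][NH:2]N`, in which C1 is a methyl carbon and N2 bears a new hydrogen. Both barriers are electronic energies in the gas phase, counted from the separated molecules, on geometries from B3LYP-D3(BJ)/def2-SVP. This step's barrier is 22.9 kcal/mol at B3LYP-D3(BJ)/def2-SVP and 31.9 kcal/mol at ωB97M-V/def2-TZVP: it moves by +9.0 kcal/mol. Eight of ten of the 31 steps of its class computed alike show a move between +9.0 kcal/mol and +11.2 kcal/mol, with a median of +10.7 kcal/mol: this step lies at the lower edge of that span. What to allow for on a next step of this class computed alike: 1.7 kcal/mol around the barrier at B3LYP-D3(BJ)/def2-SVP with the class's median added, as in eight of ten or more of these steps. If nothing is added, this step's barrier at B3LYP-D3(BJ)/def2-SVP is 9.0 kcal/mol off the one at ωB97M-V/def2-TZVP; with the median added the sum reads 33.6 kcal/mol and misses by 1.7 kcal/mol: within the allowance. This step belongs to the 31 steps counted.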